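Right, what is drawn. `CC(C)C[C@@H]1C[C@@H:4]2[CH:3]=[N:8][C@H:5]1[N:6]=[N:1]2` is a bicycle with C4 and C5 as bridgeheads, and three two-atom bridges join them. One bridge is the azo unit N1-N6. One is N8-C3, drawn as a double bond. The third is a methylene group and a ring carbon that bears the isobutyl group. That ring carbon stands next to C5, and the methylene group stands next to C4. So C5 carries N6 and N8, and C4 carries N1 and C3. The isobutyl group stands one atom away from C5.

Now the products: `CC(C)C[C@H]1[CH:5]=[N:8][CH:3]=[CH:4]C1` and `[N:1]#[N:6]`. I read off the changes. C4-N1 breaks, and N6-C5 breaks. That is two bonds lost, and none forms. N1-N6 rises to a triple bond and leaves as dinitrogen. C4-C3 rises to a double bond. C5-N8 rises to a double bond. N8-C3 drops to a single bond. The ring that stays behind has six atoms.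

The saddle point and the minima on both sides were optimised at B3LYP-D3(BJ)/def2-SVP. Every other level is a single point on those geometries. I have three questions. How high is the barrier at the level of the geometry? What does each other level give for this saddle point? And how large is each shift?

I fix the convention now: barriers are counted from the reactant at its lowest located minimum; unless something else is named they are given in electronic energy, in the gas phase, at B3LYP-D3(BJ)/def2-SVP. The level of the geometry gives a barrier of 8.2 kcal/mol in electronic energy above the reactant at its lowest located minimum at B3LYP-D3(BJ)/def2-SVP in the gas phase.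

I take the single points one basis set at a time. The first one keeps the basis set of the geometry's level and shows a barrier of 13.3 kcal/mol in electronic energy above the reactant at its lowest located minimum at ωB97X-D/def2-SVP//B3LYP-D3(BJ)/def2-SVP in the gas phase. Next in my series comes a barrier of 12.0 kcal/mol in electronic energy above the reactant at its lowest located minimum at ωB97X-D/def2-TZVP//B3LYP-D3(BJ)/def2-SVP in the gas phase. My last single point shows a barrier of 12.3 kcal/mol in electronic energy above the reactant at its lowest located minimum at ωB97X-D/6-311+G(d,p)//B3LYP-D3(BJ)/def2-SVP in the gas phase.

What about the balance of the whole step? I keep the same order of levels. The level of the geometry gives a reaction energy of -29.6 kcal/mol in electronic energy between the separate, relaxed molecules of the two sides at B3LYP-D3(BJ)/def2-SVP in the gas phase. The first single point gives a reaction energy of -28.1 kcal/mol in electronic energy between the separate, relaxed molecules of the two sides at ωB97X-D/def2-SVP//B3LYP-D3(BJ)/def2-SVP in the gas phase. The next shows a reaction energy of -33.3 kcal/mol in electronic energy between the separate, relaxed molecules of the two sides at ωB97X-D/def2-TZVP//B3LYP-D3(BJ)/def2-SVP in the gas phase. The last shows a reaction energy of -31.6 kcal/mol in electronic energy between the separate, relaxed molecules of the two sides at ωB97X-D/6-311+G(d,p)//B3LYP-D3(BJ)/def2-SVP in the gas phase.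

That leaves the third question, and I go through the barriers again in the same order. Set against B3LYP-D3(BJ)/def2-SVP, ωB97X-D/def2-SVP//B3LYP-D3(BJ)/def2-SVP raises the barrier, counted from the reactant at its lowest located minimum, by 5.1 kcal/mol, both in electronic energy in the gas phase. For the next single point, set against B3LYP-D3(BJ)/def2-SVP, ωB97X-D/def2-TZVP//B3LYP-D3(BJ)/def2-SVP raises the barrier, counted from the reactant at its lowest located minimum, by 3.8 kcal/mol, both in electronic energy in the gas phase. And for my last one, set against B3LYP-D3(BJ)/def2-SVP, ωB97X-D/6-311+G(d,p)//B3LYP-D3(BJ)/def2-SVP raises the barrier, counted from the reactant at its lowest located minimum, by 4.1 kcal/mol, both in electronic energy in the gas phase.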